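Question: how high is the barrier of the cycloaddition of `CO[c:2]1[cH:8][cH:3][cH:1]o1` with `N#C/[CH:9]=[CH:7]/Cl`, and how does that number depend on the level at which the energy is evaluated?

Answer. Two new bonds are needed: C2-C7 forms and C1-C9 forms. The labelled reaction is `CO[c:2]1o[cH:1][cH:3][cH:8]1.N#C/[CH:9]=[CH:7]/Cl>>CO[C@:2]12O[C@H:1]([CH:3]=[CH:8]1)[C@@H:9](C#N)[C@@H:7]2Cl`. In the furan `CO[c:2]1o[cH:1][cH:3][cH:8]1`, C2 carries the methoxy group and C1 is the other carbon next to the ring oxygen. In the alkene `N#C/[CH:9]=[CH:7]/Cl`, C7 carries the chlorine and C9 carries the cyano group. So the methoxy-bearing carbon is joined to the chlorine-bearing carbon, and C1 is joined to the cyano-bearing carbon. Within the furan, C2-C8 drops to a single bond, C3-C1 drops to a single bond, and C8-C3 rises to a double bond. In the alkene, C7-C9 drops to a single bond. No bond is broken outright. The product `CO[C@@:2]12[CH:8]=[CH:3][C@@H:1](O1)[C@@H:9](C#N)[C@@H:7]2Cl` is a bicycle in which the oxygen bridges C1 and C2. At the saddle point the reacting atoms C2, C8, C3, C1, C9 and C7 make up a ring of six atoms, and the approach is exo.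

The saddle point and the minima on both sides were optimised at B3LYP-D3(BJ)/def2-SVP; every other level is a single point on those geometries. What does the climb cost at the geometry's own level, and what does each other level make of it? A convention comes before any energy: what follows is electronic energy at B3LYP-D3(BJ)/def2-SVP in the gas phase wherever nothing else is named, with each barrier counted from the separated molecules. The optimisation level yields a 15.8 kcal/mol barrier in electronic energy above the separated molecules at B3LYP-D3(BJ)/def2-SVP in the gas phase. The product side lies at a reaction energy in electronic energy between the separate, relaxed molecules of the two sides at B3LYP-D3(BJ)/def2-SVP in the gas phase that comes to -11.8 kcal/mol.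

Now the other levels, in the order of their names. With the dispersion term left out of the name, the single points give a 25.5 kcal/mol barrier in electronic energy above the separated molecules at B3LYP/def2-SVP//B3LYP-D3(BJ)/def2-SVP in the gas phase. As for the shift, going from B3LYP-D3(BJ)/def2-SVP to B3LYP/def2-SVP//B3LYP-D3(BJ)/def2-SVP, in electronic energy in the gas phase, raises the barrier, counted from the separated molecules, by 9.6 kcal/mol. For the whole reaction this level has a reaction energy in electronic energy between the separate, relaxed molecules of the two sides at B3LYP/def2-SVP//B3LYP-D3(BJ)/def2-SVP in the gas phase that comes to -2.8 kcal/mol.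

Next in line, with the basis set kept, stands a 12.4 kcal/mol barrier in electronic energy above the separated molecules at PBE0-D3(BJ)/def2-SVP//B3LYP-D3(BJ)/def2-SVP in the gas phase. Against the geometry's own level, going from B3LYP-D3(BJ)/def2-SVP to PBE0-D3(BJ)/def2-SVP//B3LYP-D3(BJ)/def2-SVP, in electronic energy in the gas phase, lowers the barrier, counted from the separated molecules, by 3.4 kcal/mol. With the basis set of the next name, the result is a 15.7 kcal/mol barrier in electronic energy above the separated molecules at PBE0-D3(BJ)/def2-TZVP//B3LYP-D3(BJ)/def2-SVP in the gas phase. Here going from B3LYP-D3(BJ)/def2-SVP to PBE0-D3(BJ)/def2-TZVP//B3LYP-D3(BJ)/def2-SVP, in electronic energy in the gas phase, moves the barrier, counted from the separated molecules, by 0.1 kcal/mol, which counts as about the same.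

The remaining level returns a 19.1 kcal/mol barrier in electronic energy above the separated molecules at ωB97M-V/def2-TZVP//B3LYP-D3(BJ)/def2-SVP in the gas phase. For this one, going from B3LYP-D3(BJ)/def2-SVP to ωB97M-V/def2-TZVP//B3LYP-D3(BJ)/def2-SVP, in electronic energy in the gas phase, raises the barrier, counted from the separated molecules, by 3.3 kcal/mol.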